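`CCOC(=O)/[C:9]([CH:4]=[CH2:11])=[CH:2]/[CH:3]=[CH:7]\[CH3:6]>>CCOC(=O)[C:9](=[CH:4]/[CH3:11])/[CH:2]=[CH:3]\[CH:7]=[CH2:6]`

`CC/[C:9]([CH:4]=[CH2:11])=[CH:2]/[CH:3]=[CH:7]\[CH3:6]>>CC[C:9](=[CH:4]/[CH3:11])/[CH:2]=[CH:3]\[CH:7]=[CH2:6]`

Read from left to right, both reactions drawn here are of one class: each is a [1,7]-sigmatropic hydrogen shift.

Same in both the ethoxycarbonyl member and the ethyl member: an open-chain triene whose backbone runs C11, C4, C9, C2, C3, C7, C6, seven carbons in a row. The double bonds sit at C4-C11, C2-C9 and C7-C3, with C11 a methylene end and C6 a methyl carbon. H6 starts on C6 and ends on the other end of the chain: H6-C11 forms and H6-C6 breaks, the one bond made and the one bond lost in each reaction. Along the backbone, C4-C11, C2-C9 and C7-C3 each drop to a single bond, while C6-C7, C3-C2 and C9-C4 each rise to a double bond. The one group changed is the group on C9: the ethoxycarbonyl member carries an ester group there, joined through its carbonyl carbon, and the ethyl member carries an ethyl group. C9 is neither of the atoms that hold H6; it stands two bonds from C11 and four from C6, double-bonded to C2 in each reactant and to C4 in each product. Each product is again an open-chain triene, now with C6 as the methylene end and C11 as the methyl carbon, the group still on C9.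

All barriers here are electronic energies in the gas phase; one set of geometries, from B3LYP-D3(BJ)/def2-SVP, serves both levels; both members' barriers are counted from the reactant at its lowest located minimum; two barriers that lie 1.0 kcal/mol or less apart count as too close to call.

The barriers at B3LYP-D3(BJ)/def2-SVP are 20.7 kcal/mol for the ethoxycarbonyl member and 22.9 kcal/mol for the ethyl member; between the two lies a gap of 2.2 kcal/mol, the ethoxycarbonyl member being the lower.

At ωB97M-V/def2-TZVP the calculation gives 25.8 kcal/mol for the ethoxycarbonyl member and 28.8 kcal/mol for the ethyl member; the gap is 3.0 kcal/mol, and the lower barrier is the ethoxycarbonyl member's.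

Between B3LYP-D3(BJ)/def2-SVP and ωB97M-V/def2-TZVP the two barriers move by +5.1 kcal/mol (the ethoxycarbonyl member) and +5.9 kcal/mol (the ethyl member); the ethyl member's barrier less the ethoxycarbonyl member's makes a gap of +2.2 kcal/mol before the change and of +3.0 kcal/mol after, a move of 0.8 kcal/mol.

Across 164 counted pairs of 66 reactions in this class, a barrier's move has a median size of 6.2 kcal/mol, a gap's move one of 0.5 kcal/mol, and eight of ten gaps move by no more than 0.8 kcal/mol; counted over the 102 pairs whose gap is called at B3LYP-D3(BJ)/def2-SVP: the same order at ωB97M-V/def2-TZVP in 79, the other order in none, too close to call in 23; this pair is among those counted.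

For a further pair of this class, the estimate of the gap at ωB97M-V/def2-TZVP is the gap at B3LYP-D3(BJ)/def2-SVP, to within 0.8 kcal/mol in eight cases of ten; the barriers themselves move at least twice as far: 6.2 kcal/mol in the median against 0.5 kcal/mol; none of these numbers says how accurate either level is.

The gap of this pair moves by 0.8 kcal/mol, which lies within the 0.8 kcal/mol of eight in ten; the order of the two holds, with the ethoxycarbonyl member the lower at B3LYP-D3(BJ)/def2-SVP as at ωB97M-V/def2-TZVP.

How often such an estimate holds was counted on some computed cases of the class; for further cases it may hold less often.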